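Which groups sit on or next to the reacting atoms in `O=[N+]([O-])c1ccc([C:1]#[CH:3])cc1.C[S:5][OH:6]>>C[S@:5]([C:1](c1ccc([N+](=O)[O-])cc1)=[CH2:3])=[O:6]`? In the alkyne `[CH:3]#[C:1]c1ccc([N+](=O)[O-])cc1`, C1 carries a benzene ring with a nitro group para to it, and the terminal carbon C3 carries one hydrogen. In the sulfenic acid `C[S:5][OH:6]`, S5 carries a methyl group and O6, and O6 carries H6.

The step drawn here, read from left to right, is a syn addition of a sulfenic acid to an alkyne over five centres, giving the vinyl sulfoxide.

Which bonds change between these named atoms? Two bonds form: C1-S5 joins the sulfur to the ring-bearing alkyne carbon, and C3-H6 places the hydrogen of the acid on the terminal carbon. One bond breaks: O6-H6. C3-C1 is drawn triple in the alkyne and double in the product.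

What is new in the product `[CH2:3]=[C:1](c1ccc([N+](=O)[O-])cc1)[S@@:5](C)=[O:6]`? C1 bears the ring, S5 and a double bond to C3. C3 is a methylene end, with the former H6 as one of its two hydrogens. S5 bears the methyl group, C1 and O6, with O6 drawn double to it, and the sulfur is drawn with a defined configuration.

One level throughout, B3LYP-D3(BJ)/def2-SVP, gas phase, geometries and harmonic frequencies included; in this class two molecules meet at the saddle point; each barrier is taken from the separated molecules.

Vibrations keep half a quantum each even at absolute zero: the zero-point energy; its change on the way to the saddle point goes into the barrier.

In electronic energy the barrier is 6.2 kcal/mol, with zero-point energy 4.5 kcal/mol: this step's correction comes to -1.7 kcal/mol.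

A median correction of -1.3 kcal/mol comes from 338 counted steps of the class; the range -1.6 kcal/mol to -0.7 kcal/mol covers four of five; the step told here lies under that range.

To estimate a further step of this class, take 1.3 kcal/mol off its electronic barrier and expect to be within 0.6 kcal/mol, as for at least four in five counted steps.

Applied here the rule yields 4.9 kcal/mol, the calculation 4.5 kcal/mol; that leaves 0.4 kcal/mol, which is inside the margin; the margin is the greater distance from the median to an end of the range, so a step past the end nearer the median may still fall inside it.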